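`C[N-:1][N+:2]#[C:8]c1ccc(F)cc1.C1CC1[C:4]#[CH:9]`

How high is the barrier of this step at each level of theory on hand, and what does a change of level do to it?

The ring of atoms in which the bonds change holds five atoms at the saddle point, N1, N2, C8, C9 and C4, and the step that brings them together is drawn as `C[N-:1][N+:2]#[C:8]c1ccc(F)cc1.C1CC1[C:4]#[CH:9]>>C[n:1]1[n:2][c:8](-c2ccc(F)cc2)[cH:9][c:4]1C1CC1`. The step drawn here, read from left to right, is a 1,3-dipolar cycloaddition of a nitrile imine to an alkyne.

In `C[N-:1][N+:2]#[C:8]c1ccc(F)cc1`, N1 carries the methyl group and the formal negative charge, N2 carries the formal positive charge, and C8, joined to N2 by a triple bond, carries the para-fluorophenyl group. In `[CH:9]#[C:4]C1CC1`, C4 carries the cyclopropyl group and C9 the terminal hydrogen. The labels pair the ends of the two molecules, so two bonds form, C8-C9 and N1-C4. C8-N2 and C9-C4 are drawn triple among the reactants and stand inside the new ring in `C[n:1]1[n:2][c:8](-c2ccc(F)cc2)[cH:9][c:4]1C1CC1`, where the methyl group sits on N1, the cyclopropyl group on C4 and the fluorophenyl group on C8.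

The saddle point and the minima on both sides were optimised at B3LYP-D3(BJ)/def2-SVP. The levels B3LYP-D3(BJ)/6-31G(d) and M06-2X/6-311+G(d,p) are single points on those geometries. What happens to the barrier on leaving the geometry's own level, and how high is it at each level? Unless the sentence names something else, read every energy as electronic energy at B3LYP-D3(BJ)/def2-SVP in the gas phase and every barrier as measured from the separated molecules.

The shift comes before the barriers themselves: going from B3LYP-D3(BJ)/def2-SVP to M06-2X/6-311+G(d,p)//B3LYP-D3(BJ)/def2-SVP, in electronic energy in the gas phase, raises the barrier, counted from the separated molecules, by 4.1 kcal/mol. For the barriers, with the saddle point and the minima on both sides kept as optimised at B3LYP-D3(BJ)/def2-SVP, the barrier in electronic energy above the separated molecules in the gas phase comes to 5.1 kcal/mol at B3LYP-D3(BJ)/def2-SVP, 4.1 kcal/mol at B3LYP-D3(BJ)/6-31G(d) and 9.2 kcal/mol at M06-2X/6-311+G(d,p).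

Now the reaction energies, in the same order of levels. Between the two reactants and the product, the calculation has a reaction energy that comes to -112.6 kcal/mol between the separate, relaxed molecules of the two sides, in electronic energy at B3LYP-D3(BJ)/def2-SVP in the gas phase. Next comes a reaction energy that comes to -112.4 kcal/mol between the separate, relaxed molecules of the two sides, in electronic energy at B3LYP-D3(BJ)/6-31G(d)//B3LYP-D3(BJ)/def2-SVP in the gas phase. The third entry is a reaction energy that comes to -112.5 kcal/mol between the separate, relaxed molecules of the two sides, in electronic energy at M06-2X/6-311+G(d,p)//B3LYP-D3(BJ)/def2-SVP in the gas phase.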